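The bonds to be made and broken are read from the labelled reaction `C=C/[CH:2]=[N+:3](/C)[O-:5].FC(F)(F)[N:6]=[CH2:4]>>C=C[C@@H:2]1[N:3](C)[O:5][N:6](C(F)(F)F)[CH2:4]1`. As drawn, from left to right, this step is a 1,3-dipolar cycloaddition of a nitrone to an imine. This way round is one of two ways in which these two partners could add; calculation alone does not settle which way such partners take in an experiment. In the nitrone, C2 bears one hydrogen and a vinyl group and is double-bonded to N3. N3 bears a methyl group and the formal positive charge, and its neighbour O5 bears the formal negative charge. The chain C2, N3, O5 is the three-atom unit of the nitrone, with C2 and O5 as its two ends. In the imine, C4 is a methylene end, double-bonded to N6, and N6 bears the trifluoromethyl group. Two bonds form, C2-C4 and O5-N6, one at each end of the three-atom unit. C2-N3 drops to a single bond, and C4-N6 drops to a single bond. The product is a neutral five-membered ring holding two adjacent carbons and an oxygen between two nitrogens. In it, C2 is a stereocentre with the vinyl group and a new bond to C4, and N6 has its new bond to O5.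
On geometries from B3LYP-D3(BJ)/def2-SVP throughout: electronic energies in the gas phase, with barriers from the separated molecules. The path computed for this step runs through the endo saddle point, though the exo one is lower in energy. This step's barrier reads 15.4 kcal/mol at B3LYP-D3(BJ)/def2-SVP and 20.6 kcal/mol at ωB97M-V/def2-TZVP, a move by +5.2 kcal/mol. In its class 65 steps are computed alike, median move +3.3 kcal/mol; the middle eight tenths reach from +2.1 kcal/mol to +4.5 kcal/mol: this step lies over the upper end of that span. For a next step of this class computed alike, add the class's median to its barrier at B3LYP-D3(BJ)/def2-SVP and allow 1.2 kcal/mol either way for the barrier at ωB97M-V/def2-TZVP: in eight of ten cases or more a counted step stayed within the allowance. For this step the sum of 15.4 kcal/mol and the median is 18.7 kcal/mol; the barrier at ωB97M-V/def2-TZVP is 20.6 kcal/mol, 1.9 kcal/mol away, outside the allowance; without the median the distance is 5.2 kcal/mol. The 65 steps counted do not include this step.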